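`[N-:1]=[N+:9]=[O:5].C/[CH:4]=[CH:7]/C1OCCO1>>C[C@@H:4]1[N:1]=[N:9][O:5][C@H:7]1C1OCCO1`

`[N-:1]=[N+:9]=[O:5].C/[CH:4]=[CH:7]/CC#N>>C[C@H:4]1[N:1]=[N:9][O:5][C@@H:7]1CC#N`

The pair shown is made of two reactions of a single class: each time, from left to right as drawn, a 1,3-dipolar cycloaddition of nitrous oxide to an alkene.

One group tells the two structures apart: a 1,3-dioxolan-2-yl ring on C7 in the 1,3-dioxolan-2-yl member, a cyanomethyl group on C7 in the cyanomethyl member. The left-hand side of each reaction holds two separate molecules. One is nitrous oxide, the open chain N1, N9, O5, drawn with a negative charge on N1 and a positive charge on N9. The other is an alkene with its double bond between C4 and C7 and a methyl group on C4. The right-hand side holds one uncharged molecule: a ring of five atoms, running C4, N1, N9, O5, C7 and back to C4. O5-C7 forms and N1-C4 forms. C7-C4 drops to a single bond, and O5-N9 drops to a single bond. The 1,3-dioxolan-2-yl member has its group joined to C7 through the ring carbon between the two oxygens; the cyanomethyl member has its group joined through the methylene end. On the left-hand side the group sits on an alkene carbon; on the right-hand side it sits on ring atom C7, which carries the new bond to O5.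

Either member's reaction energy is a difference between the separate, relaxed molecules of the two sides: right-hand side less left-hand side; the four reaction energies are electronic energies, computed for the gas phase; lower means more negative or less positive, and a lower member is named only where the two differ by more than 1.0 kcal/mol; the same structures, those optimised at B3LYP-D3(BJ)/def2-SVP, are used at both levels. At M06-2X/def2-TZVP, -13.1 kcal/mol is computed as the reaction energy of the 1,3-dioxolan-2-yl member, -11.0 kcal/mol as that of the cyanomethyl member; the difference comes to 2.1 kcal/mol, and the lower value belongs to the 1,3-dioxolan-2-yl member. For the reaction energy at ωB97M-V/def2-TZVP the calculation returns -15.2 kcal/mol for the 1,3-dioxolan-2-yl member and -13.2 kcal/mol for the cyanomethyl member, so that the 1,3-dioxolan-2-yl member lies 2.0 kcal/mol lower. The difference, the cyanomethyl member's reaction energy less the 1,3-dioxolan-2-yl member's, is itself a reaction energy: that of a formal exchange, the cyanomethyl member's reaction run forwards and the 1,3-dioxolan-2-yl member's run backwards. The 1,3-dioxolan-2-yl member's reaction energy shifts by -2.1 kcal/mol between M06-2X/def2-TZVP and ωB97M-V/def2-TZVP; the cyanomethyl member's shifts by -2.2 kcal/mol: the difference goes from +2.1 kcal/mol to +2.0 kcal/mol, a change of 0.1 kcal/mol. For this class the count runs over 245 pairs, which draw on 216 reactions: 0.2 kcal/mol is the median size of a difference's change, 2.2 kcal/mol that of a reaction energy's shift; in eight pairs out of ten the change is 0.5 kcal/mol or less; of 173 pairs with a lower member at M06-2X/def2-TZVP, that member is still the lower at ωB97M-V/def2-TZVP in 167, the other one in none, and the call is too close in 6; this pair was itself counted for the class. Given a further pair from this class, estimate the difference at ωB97M-V/def2-TZVP by the one at M06-2X/def2-TZVP; eight times out of ten the two lie within 0.5 kcal/mol; in 167 of the 173 ranked pairs the lower member stays the same; one reaction energy alone shifts by 2.2 kcal/mol in the median, at least double the 0.2 kcal/mol of a difference; whether either level is right in itself, these counts do not say. The rule, applied to this pair, misses by 0.1 kcal/mol, within the 0.5 kcal/mol allowed; at M06-2X/def2-TZVP as at ωB97M-V/def2-TZVP, the lower reaction energy belongs to the 1,3-dioxolan-2-yl member.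

How often such an estimate holds was counted on some computed cases of the class; for further cases it may hold less often.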